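`C[N:3](C)/[N:2]=[N:8]\[C:5](=O)O`

Bookkeeping for this step: N3-C5 forms, C5-N8 breaks, N3-N2 breaks. The labelled reaction is `C[N:3](C)/[N:2]=[N:8]\[C:5](=O)O>>C[N:3](C)[C:5](=O)O.[N:8]#[N:2]`.

Reading the reactant `C[N:3](C)/[N:2]=[N:8]\[C:5](=O)O` as drawn: N3 carries two methyl groups and is bonded to N2. N2 is double-bonded to N8. N8 holds C5, the carbon of the carboxylic acid group. So the chain of reacting atoms runs N3, N2, N8, C5, and the two middle nitrogens are the ones that leave. The products are `CN(C)C(=O)O`, where the dimethylamino nitrogen now sits directly on the acid carbon, and `[N:8]#[N:2]`. In the drawn structures N2-N8 goes from double to triple.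

At the saddle point the reacting atoms form a ring of four atoms: N3, N2, N8 and C5. All of this happens in the same step.

The saddle point and the minima on both sides of it were optimised at one level only, B3LYP-D3(BJ)/def2-SVP; the two other levels are single points on those structures. Questions for later me: how high is the climb out of the reactant minimum? By how much does that number differ when the energy is taken at each of the other two levels? And what does the loss of the two nitrogens give back in energy?

Convention for these notes: the level is B3LYP-D3(BJ)/def2-SVP in the gas phase and the energies are given in electronic energy, unless something else is named; a barrier is counted from the minimum at the reactant end of the path.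

Shifts come before the absolute numbers. For the M06-2X single points, set against B3LYP-D3(BJ)/def2-SVP, M06-2X/def2-TZVP//B3LYP-D3(BJ)/def2-SVP lowers the barrier, counted from the minimum at the reactant end of the path, by 2.1 kcal/mol, both in electronic energy in the gas phase. For the other set of single points, set against B3LYP-D3(BJ)/def2-SVP, ωB97M-V/def2-TZVP//B3LYP-D3(BJ)/def2-SVP lowers the barrier, counted from the minimum at the reactant end of the path, by 4.0 kcal/mol, both in electronic energy in the gas phase.

Now the barriers themselves, same order of levels: keeping the structures of the saddle point and of the minima on both sides as B3LYP-D3(BJ)/def2-SVP gave them, the barrier in electronic energy above the minimum at the reactant end of the path in the gas phase is 30.0 kcal/mol at B3LYP-D3(BJ)/def2-SVP, 27.9 kcal/mol at M06-2X/def2-TZVP and 26.0 kcal/mol at ωB97M-V/def2-TZVP.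

Reaction energies, kept apart from the barriers. The geometry's own level yields a reaction energy of -66.9 kcal/mol in electronic energy between the minima at the two ends of the path at B3LYP-D3(BJ)/def2-SVP in the gas phase. Next in line stands a reaction energy of -76.8 kcal/mol in electronic energy between the minima at the two ends of the path at M06-2X/def2-TZVP//B3LYP-D3(BJ)/def2-SVP in the gas phase. The third entry is a reaction energy of -76.4 kcal/mol in electronic energy between the minima at the two ends of the path at ωB97M-V/def2-TZVP//B3LYP-D3(BJ)/def2-SVP in the gas phase.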